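In `CN(C)[C@H]1C[C@H:9]2[CH:4]=[CH:6][C@@H:5]1[N:2]=[N:7]2>>CN(C)[C@H]1C[CH:9]=[CH:4][CH:6]=[CH:5]1.[N:7]#[N:2]`, the bonds that have to go are C9-N7 and N2-C5, and no bond has to be made between atoms that start apart. The reactant is built on a six-membered carbon ring, and a pair of doubly bonded nitrogen atoms links two of its carbons. N2 is bonded to C5 and N7 to C9. One path round the carbon ring from C5 to C9 runs through C6 and C4, which carry the ring's double bond. The other path runs through two saturated carbons: the one next to C5 carries a dimethylamino group, and the one next to C9 is a methylene. The two nitrogen atoms leave as dinitrogen, and N7-N2 becomes a triple bond. In the ring, C9-C4 rises to a double bond, C5-C6 rises to a double bond, and C6-C4 drops to a single bond. The hydrocarbon ring that remains keeps its six carbons and now holds two double bonds, with the dimethylamino group on one of its saturated carbons. C9 and C5 each end up with one hydrogen and a double bond in the ring. 37 reactions that we have computed ourselves make up a card (the numbers of one class's reactions, counted together) of this reaction's class: each is, as drawn, a retro-Diels-Alder loss of dinitrogen from the bridged adduct of an azine and an alkene or allene; all of them start from the adduct of 3-methyl-1,2,4,5-tetrazine, pyridazine or a 1,2,4-triazine, and ethene, a monosubstituted alkene, an (E)-1,2-disubstituted alkene, a 1,1-disubstituted alkene or a cyclopropene; they have 9 to 12 non-hydrogen atoms in all. At ωB97M-V/def2-TZVP//B3LYP-D3(BJ)/def2-SVP in the gas phase, all energies are electronic; a barrier counts from the minimum at the reactant end of the path. Eight of ten barriers of the card lie between 8.8 kcal/mol and 11.4 kcal/mol; the median is 10.0 kcal/mol. The card's test on itself: each member is left out in turn and given the median of the others; the mean absolute error is 0.8 kcal/mol, and 92% of the estimates lie within two kcal/mol. For this reaction the estimate, the median of the other members, is 10.0 kcal/mol. The barrier that the calculation finds for this reaction is 9.0 kcal/mol. That lies inside the span of the card's middle eight tenths. The estimate stands 1.0 kcal/mol too high, which is about as large as the 0.8 kcal/mol that the card errs by on the mean. The two breaking bonds go by length on the card: the shorter of each reaction with the shorter ones, the longer with the longer; at the saddle point, for the shorter breaking bond (N2-C5 here) the card's middle eight tenths run from 1.79 Å to 1.82 Å, the card's estimate is 1.81 Å, the calculated length 1.81 Å; for the longer breaking bond (C9-N7 here) the card's middle eight tenths run from 1.81 Å to 1.84 Å, the card's estimate is 1.83 Å, the calculated length 1.82 Å.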